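The bonds to be made and broken, by atom label, all come from this drawing: `N#Cc1cccc(C[CH2:5][C:8](=O)[CH:4]=[N+:1]=[N-:7])c1>>N#Cc1cccc(C[CH2:5][CH:4]=[C:8]=O)c1.[N:1]#[N:7]`. As drawn, from left to right, this step is a Wolff rearrangement. C5-C4 forms, C5-C8 breaks and C4-N1 breaks. C8-C4 rises to a double bond. N1-N7 is drawn as a double bond on the left and as a triple bond on the right. That makes one new single bond between carbons, two bonds lost, and two bonds whose drawn order changes.

The reactant is a diazo ketone. A benzene ring carries a cyano group and, meta to it, a chain of four carbons. From the ring the chain runs through an unlabelled methylene to the methylene carbon C5, then to the carbonyl carbon C8, then to the diazo carbon C4. C8 bears the oxygen and is bonded to both C5 and C4. C4 bears one hydrogen and is bonded to N1. N1 carries a formal positive charge and N7 a formal negative charge, and N7 is the terminal nitrogen of the diazo group. C5 bears two hydrogens and the unlabelled methylene, and these stay on it throughout the drawing.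

What is new in `N#Cc1cccc(C[CH2:5][CH:4]=[C:8]=O)c1` is the ketene unit: C5 now sits on C4, which keeps its hydrogen, and C8 has a double bond to C4 and a double bond to oxygen. N1 and N7 leave as `N#N`, and neither formal charge remains. The cyano group and the benzene ring are drawn alike on both sides.

Gas phase, electronic energies, barriers from the reactant at its lowest located minimum; the geometries come from B3LYP-D3(BJ)/def2-SVP. This step's barrier is 44.2 kcal/mol at B3LYP-D3(BJ)/def2-SVP and 38.8 kcal/mol at B3LYP-D3(BJ)/def2-TZVP: it moves by -5.4 kcal/mol. Eight of ten of the 101 steps of its class computed alike show a move between -6.2 kcal/mol and -4.9 kcal/mol, with a median of -5.7 kcal/mol: this step lies inside that span. A next step of this class computed alike: its barrier at B3LYP-D3(BJ)/def2-SVP plus the class's median, give or take 0.8 kcal/mol, is what to expect at B3LYP-D3(BJ)/def2-TZVP: it held in eight of ten or more of these steps. For this step the sum is 38.5 kcal/mol and the barrier at B3LYP-D3(BJ)/def2-TZVP 38.8 kcal/mol: 0.3 kcal/mol apart, within the allowance; without the median added the miss is 5.4 kcal/mol; this step is one of the 101 steps counted.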